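Reading `CC(=O)[C:6](C)=[N+:9]=[N-:7].COC(=O)[C:2]#[N:8]>>COC(=O)[C:2]1=[N:8][N:7]=[N:9][C@:6]1(C)C(C)=O`, the bonds to make are C6-C2 and N7-N8. Nothing is drawn as breaking outright, but C6-N9 drops to a single bond, and C2-N8 goes from triple to double in the drawing. N9-N7 is drawn double on both sides, so the drawing alone leaves open what happens to it. The step drawn here, read from left to right, is a 1,3-dipolar cycloaddition of a diazo compound to a cyano group. Partner A is `CC(=O)[C:6](C)=[N+:9]=[N-:7]`, which bears C6, N7 and N9, and partner B is `COC(=O)[C:2]#[N:8]`, which bears C2 and N8.

C6 carries a methyl group and an acetyl group, and C2 carries the ester group. C6 also keeps its bond to N9, and the new ring in the product has five atoms: C2, N8, N7, N9 and C6. That makes C6 a ring carbon with four neighbours, none of them hydrogen.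

How long are C6-C2 and N7-N8 at the saddle point? The optimised structure has 1.96 Å for C6-C2 and 2.20 Å for N7-N8 at the transition state. The finished ring has a C6-C2 distance of 1.50 Å at the product end of the path and an N7-N8 distance of 1.46 Å.

Next comes how far each bond has come. Here, by bond order is meant the Wiberg bond order in the IAO basis, by charge the IAO charge, at B3LYP-D3(BJ)/def2-SVP. C6-C2 stands at 46% of its change in bond order at the transition state, and N7-N8 stands at 32% of its change in bond order. Among the bonds already present in the two partners, the saddle point has C6-N9 with a bond order of 1.13, C2-N8 with a bond order of 2.42 and N9-N7 with a bond order of 2.34. The calculation gives a synchronicity of 0.82 at the transition state, and along the path the bonds change in one stage. Where does that put the saddle point between the two ends? The two forming bonds have made 39% of their change in bond order on average at the transition state, and the saddle point is early.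

Which partner gives electrons on the way there? Partner A has given up 0.20 e of charge at the transition state, and partner B has taken up 0.20 e of charge at the transition state. On the orbital side, the gap from the HOMO of partner B to the LUMO of partner A at B3LYP-D3(BJ)/def2-SVP, 6.9 eV, is larger than the gap from the HOMO of partner A to the LUMO of partner B at B3LYP-D3(BJ)/def2-SVP, 4.4 eV.

For the energies, unless the sentence names something else, read every energy as enthalpy at ωB97M-V/def2-TZVP on geometries from B3LYP-D3(BJ)/def2-SVP in the gas phase and every barrier as measured from the complex of the two partners. What does it cost to bend each partner into shape? The electronic distortion energy of partner A at B3LYP-D3(BJ)/def2-SVP in the gas phase, 26.8 kcal/mol, is larger than that of partner B, 12.5 kcal/mol. The two then meet with an electronic interaction energy of -25.9 kcal/mol between the two distorted partners at the transition state at B3LYP-D3(BJ)/def2-SVP in the gas phase.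

How high is the step as a whole? The climb comes out as a 23.3 kcal/mol barrier at ωB97M-V/def2-TZVP//B3LYP-D3(BJ)/def2-SVP in the gas phase, in enthalpy, above the complex of the two partners. Where does the step end? Past the saddle point comes a reaction energy of -3.7 kcal/mol at ωB97M-V/def2-TZVP//B3LYP-D3(BJ)/def2-SVP in the gas phase, in enthalpy, between the minima at the two ends of the path.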